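`C[N:9]([SiH3:8])[CH:4]=[O:7]>>C/[N:9]=[CH:4]/[O:7][SiH3:8]`

`C[C:4](=[O:7])[N:9](C)[SiH3:8]>>C/[C:4]([O:7][SiH3:8])=[N:9]\C`

Each of the two reactions drawn here, read from left to right, is a 1,3-shift of a silyl group from nitrogen to oxygen.

The single change between the two structures is the group on C4: a hydrogen atom in the hydrogen member, a methyl group in the methyl member. The reactant of the hydrogen member is a formamide and that of the methyl member an acetamide; in each, N9 carries a methyl group and the silyl group, whose silicon is Si8, and C4 is the carbonyl carbon, double-bonded to O7. In both reactions the Si8-O7 bond forms and the Si8-N9 bond breaks, while C4-O7 drops to a single bond and N9-C4 rises to a double bond. The varied group stands on C4, which lies between O7 and N9, next to both atoms whose bonds to Si8 change. Each product is a silyl imidate: Si8 is bonded to O7, and N9, with its methyl group, is double-bonded to C4.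

Gaps of 1.0 kcal/mol or less are left uncalled; for either member a barrier is the height above the reactant at its lowest located minimum; the geometries come from the gas phase for both media; all barriers here are electronic energies from one level, B3LYP-D3(BJ)/def2-SVP. In the gas phase the barrier is 16.5 kcal/mol for the hydrogen member and 13.7 kcal/mol for the methyl member: the two lie 2.8 kcal/mol apart, and the methyl member has the lower barrier. For the hydrogen member the barrier in a conductor-like polarizable continuum model of acetonitrile is 16.8 kcal/mol, for the methyl member it is 13.8 kcal/mol: the methyl member has the lower barrier, by 3.0 kcal/mol. Going from the gas phase to the conductor-like model of acetonitrile, the barrier of the hydrogen member moves by +0.3 kcal/mol, that of the methyl member by +0.1 kcal/mol; the gap between the two, counted as the methyl member's barrier less the hydrogen member's, changes from -2.8 kcal/mol to -3.0 kcal/mol, by 0.2 kcal/mol. Taking the counted pairs of the class together, 244 pairs of 171 reactions, the same change of medium moves a barrier by 0.8 kcal/mol in the median and a pair's gap by 0.2 kcal/mol, sizes without sign; eight of ten gaps move by 0.5 kcal/mol or less; counted over the 162 pairs whose gap is called in the gas phase: the same order in the conductor-like model of acetonitrile in 152, the other order in none, too close to call in 10; the count takes in this pair too. Turning to a further pair of the class, what the gap is in the gas phase serves as the estimate in the conductor-like model of acetonitrile, and eight of ten stay within 0.5 kcal/mol of that; a barrier by itself moves by 0.8 kcal/mol in the median, at least twice as far as a gap (0.2 kcal/mol); how true the continuum model is lies outside these numbers. Worked on this pair: a move of 0.2 kcal/mol, within the allowance of 0.5 kcal/mol; the methyl member has the lower barrier in the gas phase and in the conductor-like model of acetonitrile alike: the order holds.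

How often such an estimate holds was counted on some computed cases of the class; for further cases it may hold less often.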